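`O=[S@:7]1[O:1][CH2:5][CH:8]=[CH:4][C@H:2]1c1ccccc1Cl`

A: Start with the ring as drawn. It holds six atoms: S7, O1, C5, C8, C4 and C2. C2 carries a hydrogen and an ortho-chlorophenyl group and is bonded to S7. S7 bears an exocyclic oxygen and is bonded to O1. O1 is bonded to C5, a methylene carbon, and the double bond between C4 and C8 links that methylene to C2.

B: And the step itself?

A: Drawn out, it is `O=[S@:7]1[O:1][CH2:5][CH:8]=[CH:4][C@H:2]1c1ccccc1Cl>>O=[S:7]=[O:1].Clc1ccccc1/[CH:2]=[CH:4]/[CH:8]=[CH2:5]`. The step drawn here, read from left to right, is a retro-hetero-Diels-Alder loss of sulfur dioxide from a sultine to a diene.

B: Which bonds have to change?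

A: C2-S7 and C5-O1 break. C4-C8 drops to a single bond, while C2-C4 and C8-C5 each rise to a double bond. O1-S7 rises to a double bond as well. The four carbons leave as a chain that still carries the aryl group on C2, and S7 leaves with both oxygens.

B: What shape does the saddle point take?

A: The reacting atoms form a ring of six atoms, endo.

B: How high is that saddle point? And how many numbers can be quoted for it?

A: For the convention, the level is ωB97M-V/def2-TZVP//B3LYP-D3(BJ)/def2-SVP in the gas phase and the energies are given in electronic energy, unless something else is named; a barrier is counted from the reactant at its lowest located minimum. On that footing the calculation gives a 23.7 kcal/mol barrier in electronic energy above the reactant at its lowest located minimum at ωB97M-V/def2-TZVP//B3LYP-D3(BJ)/def2-SVP in the gas phase.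

B: What happens on the same geometries with other levels?

A: With the saddle point and the minima on both sides kept as optimised at B3LYP-D3(BJ)/def2-SVP, the barrier in electronic energy above the reactant at its lowest located minimum in the gas phase comes to 18.2 kcal/mol at B3LYP-D3(BJ)/def2-SVP, 13.6 kcal/mol at B3LYP-D3(BJ)/def2-TZVP, 19.6 kcal/mol at PBE0-D3(BJ)/def2-TZVP and 23.7 kcal/mol at ωB97M-V/def2-TZVP.

B: Measured from the level of the geometries, what are the shifts?

A: In electronic energy in the gas phase, the change from B3LYP-D3(BJ)/def2-SVP to B3LYP-D3(BJ)/def2-TZVP//B3LYP-D3(BJ)/def2-SVP lowers the barrier, counted from the reactant at its lowest located minimum, by 4.6 kcal/mol. Beside that stands a second shift: in electronic energy in the gas phase, the change from B3LYP-D3(BJ)/def2-SVP to PBE0-D3(BJ)/def2-TZVP//B3LYP-D3(BJ)/def2-SVP raises the barrier, counted from the reactant at its lowest located minimum, by 1.4 kcal/mol.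

B: Does a surrounding continuum move the barrier?

A: Take acetonitrile as the solvent: going from the gas phase to a conductor-like polarizable continuum model of acetonitrile at B3LYP-D3(BJ)/def2-SVP, in electronic energy, moves the barrier, counted from the reactant at its lowest located minimum, by 0.9 kcal/mol, which counts as about the same. With its second model, going from the gas phase to the SMD (solvation model based on density) continuum model of acetonitrile at B3LYP-D3(BJ)/def2-SVP, in electronic energy, moves the barrier, counted from the reactant at its lowest located minimum, by 1.0 kcal/mol, which counts as about the same.

B: And toluene as the solvent?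

A: Going from the gas phase to a conductor-like polarizable continuum model of toluene at B3LYP-D3(BJ)/def2-SVP, in electronic energy, moves the barrier, counted from the reactant at its lowest located minimum, by 0.4 kcal/mol, which counts as about the same. With its second model, going from the gas phase to the SMD (solvation model based on density) continuum model of toluene at B3LYP-D3(BJ)/def2-SVP, in electronic energy, moves the barrier, counted from the reactant at its lowest located minimum, by 0.5 kcal/mol, which counts as about the same.

B: Where does the step lead, then?

A: The path closes with a 6.4 kcal/mol reaction energy in electronic energy between the minima at the two ends of the path at B3LYP-D3(BJ)/def2-SVP in the gas phase. The calculation also reports a 4.4 kcal/mol reaction energy in electronic energy between the minima at the two ends of the path at ωB97M-V/def2-TZVP//B3LYP-D3(BJ)/def2-SVP in the gas phase.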